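`O=[N+]([O-])c1cccc([N:4]=[N+:5]=[N-:7])c1.C[C:9]#[C:8]c1ccoc1`

The one position that varies in this series is the group on N4 of the azide, and seven groups are tried there: 3-nitrophenyl, 4-cyanophenyl, 4-chlorophenyl, tert-butyl, 3-fluorophenyl, 4-nitrophenyl and 3-cyanophenyl. The partner stays the same throughout: an alkyne whose triple bond C8-C9 carries a methyl group on C9 and a furan ring on C8. The 3-nitrophenyl member gives the reaction as drawn: `O=[N+]([O-])c1cccc([N:4]=[N+:5]=[N-:7])c1.C[C:9]#[C:8]c1ccoc1>>C[c:9]1[n:7][n:5][n:4](-c2cccc([N+](=O)[O-])c2)[c:8]1-c1ccoc1`. Every member makes the same two new bonds, N4-C8 and N7-C9, and no bond is drawn as breaking. Each product holds a ring of five atoms, N4, N5, N7, C9 and C8. In that ring the varied group stands on N4, directly beside C8 with its furan ring, and the methyl group on C9 stands beside N7. In the transition state of the 3-nitrophenyl member and in that of the tert-butyl member, the reacting atoms form a ring of five atoms.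

What differs lies outside that ring, on the atom bound to N4. In `CC(C)(C)[N:4]=[N+:5]=[N-:7]` N4 is bound to a carbon that bears three methyl groups, and this tert-butyl member is the one with no phenyl ring. The six others have N4 on a phenyl ring, as in `[N-:7]=[N+:5]=[N:4]c1ccc([N+](=O)[O-])cc1` and `N#Cc1cccc([N:4]=[N+:5]=[N-:7])c1`, and they divide by the place of the ring substituent: para to N4 in the 4-nitrophenyl, 4-cyanophenyl and 4-chlorophenyl members, meta to N4 in the 3-nitrophenyl, 3-cyanophenyl and 3-fluorophenyl members. The nitro group and the cyano group each occur at both places, which gives two pairs that differ only in the place of one group.

How high is the barrier for each group, and which other quantity changes from member to member along with it? Here the level is ωB97M-V/def2-TZVP//B3LYP-D3(BJ)/def2-SVP in the gas phase, energies are told in electronic energy and a barrier is measured from the separated molecules, save where something else is named. For a meta nitro and a para cyano group, the barrier in electronic energy above the separated molecules at ωB97M-V/def2-TZVP//B3LYP-D3(BJ)/def2-SVP in the gas phase for the 3-nitrophenyl member, 18.4 kcal/mol, and that for the 4-cyanophenyl member, 19.3 kcal/mol, are about the same. For a para nitro and a meta cyano group, the barrier in electronic energy above the separated molecules at ωB97M-V/def2-TZVP//B3LYP-D3(BJ)/def2-SVP in the gas phase for the 4-nitrophenyl member, 19.3 kcal/mol, and that for the 3-cyanophenyl member, 18.9 kcal/mol, are about the same. Setting the tert-butyl member beside a phenyl member, the barrier in electronic energy above the separated molecules at ωB97M-V/def2-TZVP//B3LYP-D3(BJ)/def2-SVP in the gas phase for the tert-butyl member, 21.9 kcal/mol, is higher than that for the 4-chlorophenyl member, 19.8 kcal/mol. The remaining phenyl member comes out with a barrier for the 3-fluorophenyl member of 19.8 kcal/mol in electronic energy above the separated molecules at ωB97M-V/def2-TZVP//B3LYP-D3(BJ)/def2-SVP in the gas phase. The series as a whole spans a range of 3.5 kcal/mol between the lowest and the highest value of the barrier in electronic energy above the separated molecules at ωB97M-V/def2-TZVP//B3LYP-D3(BJ)/def2-SVP in the gas phase in the series.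

Does the reaction energy change along with the barrier? The ring closure of the azide with the meta nitro group comes with a reaction energy for the 3-nitrophenyl member of -70.4 kcal/mol in electronic energy between the separate, relaxed molecules of the two sides at ωB97M-V/def2-TZVP//B3LYP-D3(BJ)/def2-SVP in the gas phase. Beside it stands a reaction energy for the tert-butyl member of -69.6 kcal/mol in electronic energy between the separate, relaxed molecules of the two sides at ωB97M-V/def2-TZVP//B3LYP-D3(BJ)/def2-SVP in the gas phase. A third value is a reaction energy for the 4-nitrophenyl member of -69.2 kcal/mol in electronic energy between the separate, relaxed molecules of the two sides at ωB97M-V/def2-TZVP//B3LYP-D3(BJ)/def2-SVP in the gas phase. Across the series the barrier in electronic energy above the separated molecules at ωB97M-V/def2-TZVP//B3LYP-D3(BJ)/def2-SVP in the gas phase shows no usable straight-line relation with the reaction energy in electronic energy between the separate, relaxed molecules of the two sides at ωB97M-V/def2-TZVP//B3LYP-D3(BJ)/def2-SVP in the gas phase.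

Attention now moves to the transition state itself, and bond orders are Wiberg bond orders in the IAO basis and charges are IAO charges, at B3LYP-D3(BJ)/def2-SVP. How far have N4-C8 and N7-C9 come there? The transition state is early in all seven members, and on average the two forming bonds stand at 22% of their change in bond order at the transition state of the 3-nitrophenyl member. Alongside that, on average the two forming bonds stand at 23% of their change in bond order at the transition state of the tert-butyl member. One of the two new bonds can also be read as a distance: the optimised structures have an N7-C9 distance of 2.08 Å at the transition state of the 3-nitrophenyl member and an N7-C9 distance of 2.05 Å at the transition state of the tert-butyl member. How evenly do the two bonds change? The calculation yields a synchronicity of 0.77 at the transition state of the 4-nitrophenyl member and a synchronicity of 0.83 at the transition state of the tert-butyl member. What charge do the two nitrogens that take up the new bonds carry? In rising order of the charge on N4 at the transition state: the tert-butyl member, -0.23 e; the 3-cyanophenyl member, -0.20 e, and the 3-nitrophenyl member, -0.20 e, and the 4-cyanophenyl member, -0.20 e, and the 4-nitrophenyl member, -0.20 e, and the 3-fluorophenyl member, -0.19 e, and the 4-chlorophenyl member, -0.19 e, about the same. For the other end of the azide, in rising order of the charge on N7 at the transition state: the tert-butyl member, -0.19 e; the 3-fluorophenyl member, -0.15 e, and the 4-chlorophenyl member, -0.15 e, and the 3-cyanophenyl member, -0.14 e, and the 3-nitrophenyl member, -0.14 e, and the 4-cyanophenyl member, -0.14 e, and the 4-nitrophenyl member, -0.13 e, about the same.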